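The forecaster saw the drawn structures and the list of bonds that change. It saw no number of the calculation. The step as drawn is `[H]/N=C(\C(C)=O)[CH-:2]/[N+](C)=[CH:3]\[CH3:1]>>[H]/N=C(\C(C)=O)[CH2:2]N(C)[CH:3]=[CH2:1]`.

What can be read off these drawings? In the reactant, C2 bears the formal negative charge. It stands between the positively charged nitrogen and the imine carbon, and that imine carbon also holds the acetyl group. The nitrogen is doubly bonded to C3, and C3 carries the methyl carbon C1 with H1 on it. Across the step, C1-H1 breaks, C2-H1 forms, C3-C1 rises to a double bond and the bond between the nitrogen and C3 drops to a single bond. The nitrogen ends up neutral and carries a vinyl group made of C3 and C1, while C2 has become a methylene carbon.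

What was to be expected from this alone? The forecaster reasoned that the transfer would remove the charge separation and leave a neutral conjugated product. It pictured a bent but tolerable cyclic arrangement through the nitrogen and C3, with H1 bridging C1 and C2. The forecaster judged that such a ring should ease the transfer. The forecaster reasoned that the acetyl and imine groups would make C2 a weak base. It expected some delocalization to be given up in forming C2-H1. The forecaster argued that the charge neutralization and the energy released should pull the transition state toward the reactant side. It expected an early transition state, with C1-H1 stretched only slightly and C2-H1 still long. The forecaster guessed a figure for the barrier and for each of the two lengths.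

How far apart do the two carbons hold the hydrogen? Take the bond that has to stretch. The optimised structures have a C1-H1 distance of 1.10 Å at the reactant end of the path and a C1-H1 distance of 1.40 Å at the transition state. The forecast of 1.34 Å for C1-H1 was 0.06 Å too short, which counts as a hit.

Now the other side of the hydrogen. C2 holds it in the end with a C2-H1 distance of 1.10 Å at the product end of the path. On the way there, the calculation has a C2-H1 distance of 1.55 Å at the transition state. The forecast of 1.44 Å for C2-H1 was 0.11 Å too short. Set side by side, C2-H1 at the transition state, 1.55 Å, is longer than C1-H1, 1.40 Å.

How far has each bond come in its change? For this question, the charges are IAO charges and the bond orders are of Wiberg's kind, in the IAO basis, at B3LYP-D3(BJ)/def2-SVP. The computed structure has C2-H1 with a bond order of 0.39 at the transition state, C1-H1 with a bond order of 0.51 and C3-C1 with a bond order of 1.36. In terms of progress, C2-H1 has covered 42% of the way to its product bond order, and C1-H1 has covered 46% of the way to its product bond order. The two forming and breaking bonds have made 44% of their change in bond order on average, with a synchronicity of 0.95 at the transition state. C1-H1 and C2-H1 are about equally far along at the transition state. The blind forecast that the transition state would be early does not hold: this is a central transition state.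

How does the hydrogen move between the two carbons? The path has a single stage, and along the path C1-H1 and C2-H1 change together. The passage of H1 appears in the calculation as a single imaginary frequency of 1511i cm-1. Of the stretching of the two forming and breaking bonds in the imaginary mode, C2-H1 makes up 51%.

What do the atoms of the transfer carry? The carbon that gives up the hydrogen has -0.40 e on C1 at the reactant end of the path and -0.44 e on C1 at the transition state. The hydrogen has 0.15 e on H1 at the reactant end of the path and 0.15 e on H1 at the transition state. The receiving carbon has -0.24 e on C2 at the reactant end of the path and -0.24 e on C2 at the transition state.

How high is the climb, and where does the path end? For what comes next, the level is ωB97M-V/def2-TZVP//B3LYP-D3(BJ)/def2-SVP in the gas phase and the energies are given in electronic energy, unless something else is named; a barrier is counted from the minimum at the reactant end of the path. For the whole transfer the calculation has a reaction energy in electronic energy between the minima at the two ends of the path at ωB97M-V/def2-TZVP//B3LYP-D3(BJ)/def2-SVP in the gas phase that comes to -23.2 kcal/mol. As for the climb, the barrier in electronic energy above the minimum at the reactant end of the path in the gas phase, always with the saddle point and the minima on both sides as optimised at B3LYP-D3(BJ)/def2-SVP, comes to 24.1 kcal/mol at B3LYP-D3(BJ)/def2-SVP, 26.5 kcal/mol at M06-2X/def2-TZVP and 23.5 kcal/mol at ωB97M-V/def2-TZVP. The blind forecast of 21.0 kcal/mol for the barrier in electronic energy above the minimum at the reactant end of the path at ωB97M-V/def2-TZVP//B3LYP-D3(BJ)/def2-SVP in the gas phase was 2.5 kcal/mol too low.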